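In `C[C:4](=[O:7])[CH-:3][N+:5]#[C:2]c1ccccn1>>C[c:4]1[o:7][c:2](-c2ccccn2)[n:5][cH:3]1`, C2 carries a pyridine ring and is triply bonded to N5, which bears the formal positive charge. C3, next to N5, holds one hydrogen and the formal negative charge. C4, next to C3, carries a methyl group and is doubly bonded to O7. Read from the two drawings, C2-O7 forms, C2-N5 drops to a double bond, C4-O7 drops to a single bond and C3-C4 rises to a double bond.

The step drawn here, read from left to right, is a ring closure of a C-acyl nitrile ylide to an oxazole.

How high is the saddle point on the way from O7 to C2, and how much does that height depend on the kind of energy quoted? Unless something else is named, an energy here is an electronic energy at ωB97M-V/def2-TZVP on geometries from B3LYP-D3(BJ)/def2-SVP in the gas phase, and a barrier is counted from the reactant at its lowest located minimum. The step has a barrier of 0.6 kcal/mol in electronic energy above the reactant at its lowest located minimum at ωB97M-V/def2-TZVP//B3LYP-D3(BJ)/def2-SVP in the gas phase.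

What happens once the vibrations of the molecule enter? Zero-point energy is the energy of vibration that a molecule keeps even in its ground state. With this term the calculation arrives at a barrier of 0.7 kcal/mol in electronic energy with zero-point energy above the reactant at its lowest located minimum at ωB97M-V/def2-TZVP//B3LYP-D3(BJ)/def2-SVP in the gas phase. As for the shift, going from electronic energy to electronic energy with zero-point energy at B3LYP-D3(BJ)/def2-SVP in the gas phase moves the barrier, counted from the reactant at its lowest located minimum, by 0.1 kcal/mol, which counts as about the same.

Where does enthalpy place the saddle point? The step comes out with a barrier of 0.0 kcal/mol in enthalpy above the reactant at its lowest located minimum at ωB97M-V/def2-TZVP//B3LYP-D3(BJ)/def2-SVP in the gas phase. Taken as a shift, going from electronic energy to enthalpy at B3LYP-D3(BJ)/def2-SVP in the gas phase moves the barrier, counted from the reactant at its lowest located minimum, by 0.6 kcal/mol, which counts as about the same.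

And free energy? The harmonic treatment yields a barrier of 2.3 kcal/mol in free energy (harmonic, 1 atm) above the reactant at its lowest located minimum at ωB97M-V/def2-TZVP//B3LYP-D3(BJ)/def2-SVP in the gas phase. Seen as a shift, going from electronic energy to free energy (harmonic, 1 atm) at B3LYP-D3(BJ)/def2-SVP in the gas phase raises the barrier, counted from the reactant at its lowest located minimum, by 1.7 kcal/mol.

What does the treatment of the low modes do to that figure? The calculation now has a barrier of 1.5 kcal/mol in free energy (low modes after Grimme, 1 atm) above the reactant at its lowest located minimum at ωB97M-V/def2-TZVP//B3LYP-D3(BJ)/def2-SVP in the gas phase. Put as a shift, going from electronic energy to free energy (low modes after Grimme, 1 atm) at B3LYP-D3(BJ)/def2-SVP in the gas phase moves the barrier, counted from the reactant at its lowest located minimum, by 0.9 kcal/mol, which counts as about the same.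

Does the choice of standard state touch these two free energies? The harmonic modes at the molar standard state give a barrier of 2.3 kcal/mol in free energy (harmonic, 1 M) above the reactant at its lowest located minimum at ωB97M-V/def2-TZVP//B3LYP-D3(BJ)/def2-SVP in the gas phase. The low modes after Grimme at that standard state give a barrier of 1.5 kcal/mol in free energy (low modes after Grimme, 1 M) above the reactant at its lowest located minimum at ωB97M-V/def2-TZVP//B3LYP-D3(BJ)/def2-SVP in the gas phase.

Where does the step lead?

It reaches a reaction energy of -46.7 kcal/mol in electronic energy between the minima at the two ends of the path at ωB97M-V/def2-TZVP//B3LYP-D3(BJ)/def2-SVP in the gas phase.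

It also shows a reaction energy of -38.5 kcal/mol in electronic energy between the minima at the two ends of the path at B3LYP-D3(BJ)/def2-SVP in the gas phase.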